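Question: for the step `C[N:9](C)Cc1ccccc1Cl.C#C[CH2:4][Br:6]>>C#C[CH2:4][N+:9](C)(C)Cc1ccccc1Cl.[Br-:6]`, how high is the barrier, how long are the two changing bonds at the transition state, and what does that transition state look like?

The forecaster could see the structures, the bonds that change, the level, the medium and what was asked, but it could see no number of the calculation. The step drawn here, read from left to right, is a Menshutkin reaction (an amine with an alkyl halide). Partner A is `C[N:9](C)Cc1ccccc1Cl`, which bears N9, and partner B is `C#C[CH2:4][Br:6]`, which bears C4 and Br6. In the drawn structure, N9 carries two methyl groups and a benzyl group, and the ring of that benzyl group has a chlorine in the ortho position. C4 carries Br6 and stands next to the carbon-carbon triple bond. The bond N9-C4 forms and C4-Br6 breaks, so the nitrogen ends with a formal positive charge and the bromine leaves as bromide.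

The forecaster reasoned that the benzyl group and the ortho chlorine would make the nitrogen a little less nucleophilic than that of a simple amine. It reasoned that the triple bond next to C4 would conjugate with the developing orbital at that carbon. Bromide was expected to be an excellent leaving group. The forecaster concluded that the barrier should lie below that of a saturated primary alkyl bromide with the same amine. For the geometry, the forecaster reasoned that the neutral reactants had to build substantial charge separation. It expected the carbon-bromine bond to be stretched well beyond its normal length. The forming N9-C4 bond should still be considerably longer than a full single bond. The forecaster concluded that the transition state would be central, near the middle of the path.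

Now the calculation, beginning with the kind of path that joins the two ends. The path runs in one stage, and the transition state has a single imaginary frequency of 367i cm-1. Within that mode, of the stretching of the two forming and breaking bonds in the imaginary mode, N9-C4 makes up 54%.

What happens to the breaking bond? The calculation has C4-Br6 measuring 2.02 Å at the reactant end of the path and C4-Br6 measuring 2.43 Å at the transition state. The forecast of 2.50 Å for C4-Br6 came out 0.07 Å too long, which counts as a hit.

The forming bond comes next. The optimised structures have N9-C4 measuring 1.52 Å at the product end of the path and N9-C4 measuring 2.34 Å at the transition state. The forecast of 2.10 Å for N9-C4 came out 0.24 Å too short.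

Two measures come in now: the bond orders are of Wiberg's kind, in the IAO basis and the charges are IAO charges, at B3LYP-D3(BJ)/ma-def2-SVP (with p functions on hydrogen). How far have the two bonds come at the transition state? The structure there carries an N9-C4 bond order of 0.25 at the transition state and a C4-Br6 bond order of 0.51. Counted against the two ends of the path, N9-C4 has made 25% of its change in bond order, and C4-Br6 has made 45% of its change in bond order. On average the two forming and breaking bonds stand at 35% of their change in bond order, and the calculation gives a synchronicity of 0.73 at the transition state. The blind forecast that the transition state would be central does not hold: this is an early transition state.

Where does the charge stand on the leaving atom? The calculation places a charge of -0.14 e on Br6 at the reactant end of the path and a charge of -0.53 e on Br6 at the transition state. Between the two partners the account runs as follows: partner A has given up 0.26 e of charge at the transition state, and partner B has taken up 0.26 e of charge at the transition state.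

Which pair of orbitals stands closer in energy? Across the two partners, the gap from the HOMO of partner A to the LUMO of partner B at B3LYP-D3(BJ)/ma-def2-SVP (with p functions on hydrogen), 4.5 eV, is smaller than the gap from the HOMO of partner B to the LUMO of partner A at B3LYP-D3(BJ)/ma-def2-SVP (with p functions on hydrogen), 7.0 eV.

The energies remain, and a word on their basis belongs first: energies are given in free energy (low modes after Grimme, 1 atm) at B3LYP-D3(BJ)/def2-TZVP//B3LYP-D3(BJ)/ma-def2-SVP (with p functions on hydrogen) in a conductor-like polarizable continuum model of acetonitrile, unless something else is named, and a barrier is counted from the complex of the two partners; the geometries were optimised in that medium too. What does it cost to bring each partner into its transition-state shape? On this point, the electronic distortion energy of partner A at B3LYP-D3(BJ)/ma-def2-SVP (with p functions on hydrogen) in a conductor-like polarizable continuum model of acetonitrile, 0.4 kcal/mol, is smaller than that of partner B, 13.7 kcal/mol. Beside this cost stands an electronic interaction energy of -12.4 kcal/mol between the two distorted partners at the transition state at B3LYP-D3(BJ)/ma-def2-SVP (with p functions on hydrogen) in a conductor-like polarizable continuum model of acetonitrile.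

For the step from one end of the path to the other, the calculation arrives at a reaction energy in free energy (low modes after Grimme, 1 atm) between the minima at the two ends of the path at B3LYP-D3(BJ)/def2-TZVP//B3LYP-D3(BJ)/ma-def2-SVP (with p functions on hydrogen) in a conductor-like polarizable continuum model of acetonitrile that comes to -20.1 kcal/mol.

The height of the pass is the last item of the question. The step has to cross a 7.9 kcal/mol barrier in free energy (low modes after Grimme, 1 atm) above the complex of the two partners at B3LYP-D3(BJ)/def2-TZVP//B3LYP-D3(BJ)/ma-def2-SVP (with p functions on hydrogen) in a conductor-like polarizable continuum model of acetonitrile. The blind forecast of 20.0 kcal/mol for the barrier in free energy (low modes after Grimme, 1 atm) above the complex of the two partners at B3LYP-D3(BJ)/def2-TZVP//B3LYP-D3(BJ)/ma-def2-SVP (with p functions on hydrogen) in a conductor-like polarizable continuum model of acetonitrile came out 12.1 kcal/mol too high.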